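Notes on this one, reading straight off the drawing: `O=[C:3]1[CH2:6][C@:9](c2ccccc2)(c2ccc(F)cc2)[O:7]1>>O=[C:3]=[CH2:6].Fc1ccc([C:9](c2ccccc2)=[O:7])cc1`. The step drawn here, read from left to right, is a [2+2] cycloreversion of a beta-lactone to a ketene and a carbonyl compound.

Groups at the reacting atoms: C9 carries a phenyl ring and a para-fluorophenyl ring, and it has no hydrogen on it. C6 is a methylene with two hydrogens. C3 is the carbonyl carbon of the lactone, and its carbonyl oxygen has no label here. The lactone is a four-membered ring with one ring oxygen. C9 holds four different substituents, and the drawing fixes its configuration. Every species is neutral, with no formal charge anywhere.

Now the changes. C6-C9 breaks, and O7-C3 breaks. These two ring bonds sit on opposite sides of the ring and share no atom. C6-C3 rises to a double bond, giving the ketene, with C3 between C6 and the carbonyl oxygen and C6 as the methylene end. C9-O7 rises to a double bond, giving a diaryl ketone in which C9 has three neighbours, so the stereocentre of the lactone is gone from this product. One reactant molecule gives two product molecules. Both aryl rings end up in the ketone, and the ketene consists of C3, C6, the two hydrogens and the carbonyl oxygen.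

No structure was relaxed in a solvent model: each such model acts on the gas-phase geometries as they are; barriers are heights above the reactant at its lowest located minimum; the level is B3LYP-D3(BJ)/def2-SVP throughout, and the kind of energy is electronic. From a conductor-like polarizable continuum model of acetonitrile to the SMD (solvation model based on density) continuum model of acetonitrile this step's barrier goes from 41.2 kcal/mol to 42.1 kcal/mol, and the shift is +0.9 kcal/mol. In the class as counted, 167 steps, the barrier shifts by a median of +0.5 kcal/mol, in eight of ten steps by +0.3 kcal/mol to +0.8 kcal/mol; this step, itself counted, lies above that span. For a further step that belongs to this class, its barrier in the conductor-like model of acetonitrile plus 0.5 kcal/mol stands for the one in the SMD model of acetonitrile, plus or minus 0.3 kcal/mol (so far does the span reach from its median); what the margin covers is the shift's spread among the counted steps, not a model's error; the margin of this class is larger than half of its median shift (0.3 kcal/mol against 0.5 kcal/mol): in eight of ten counted steps the barrier shifts the same way, by +0.3 kcal/mol at one end and +0.8 kcal/mol at the other. Carried out on this step, the rule gives 41.2 kcal/mol plus 0.5 kcal/mol, that is 41.7 kcal/mol, while the SMD model of acetonitrile gives 42.1 kcal/mol, so that 0.4 kcal/mol lies between the two, outside the margin; the barrier in the conductor-like model of acetonitrile, left as it is, lies 0.9 kcal/mol from the value computed in the SMD model of acetonitrile. On the same geometries the more reliable ωB97M-V/def2-TZVP puts this step's gas-phase barrier 9.0 kcal/mol higher than B3LYP-D3(BJ)/def2-SVP does.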